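A: Start with the drawing of `O[CH:6]([OH:7])[N:4]1[O:3][CH2:2]1`. N4, O3 and C2 make a three-membered ring, and C2 is a methylene carbon. Outside the ring N4 carries C6, a carbon with one hydrogen and two hydroxyl groups. One of these is O7.

B: And the product?

A: It is `[H]/[O+]=[CH:6]\[N:4]([O-:3])[CH2:2][OH:7]`. C2-O3 breaks, so the small ring is gone and O3 stays on N4 with a formal negative charge. C2-O7 forms and C6-O7 breaks, so the hydroxyl group has moved from C6 to C2. The other hydroxyl oxygen on C6 is drawn with a formal positive charge and a double bond to C6.

B: So O7 is handed across N4. Which atoms make up the ring of reacting atoms?

A: C2, O3, N4, C6 and O7, a ring of five atoms at the transition state.

B: What would one say from the structures alone?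

A: The forecaster reasoned that the lone pair on N4 could push O3 off C2. It thought that the carbon left behind would then be captured by O7. The forecaster pictured the remaining hydroxyl oxygen on C6 expelling O7 as that capture proceeds. So the ring opening was expected to come ahead of the new bond to O7, and the path was expected to pass over one transition state in two recognisable stages.

B: And the height and place of the top?

A: The forecaster argued that charge separation in the ring opening should set the cost, and that a second carbon-oxygen cleavage would add to it. It reasoned that the top should sit where the incoming oxygen commits, so it expected a late transition state.

B: Then walk the path. Conventions before anything else.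

A: On energies, what follows is electronic energy at B3LYP-D3(BJ)/def2-SVP in the gas phase wherever nothing else is named, with each barrier counted from the minimum at the reactant end of the path. For the bonds, bond orders are Wiberg bond orders in the IAO basis.

B: Where do the three changing bonds stand at the start of the stretch?

A: Look at the distance from O7 to C2 across the ring: 2% into the stretch of the path in which the bonds change, the electronic energy at B3LYP-D3(BJ)/def2-SVP in the gas phase stands at 21.9 kcal/mol above the minimum at the reactant end of the path; C2-O7 is 2.39 Å long (bond order 0.03), C2-O3 is 1.61 Å long (0.88), C6-O7 is 1.42 Å long (0.93).

B: Now show me a point beyond the top, with an eye on the bond from C6 to O7.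

A: There, 74% into that stretch the energy stands at 69.4 kcal/mol; C2-O7 is 1.54 Å long (bond order 0.82), C2-O3 is 2.30 Å long (0.09), C6-O7 is 1.78 Å long (0.43).

B: Where between these two does the top lie?

A: In the calculation the transition state lies at 59% of the stretch of the path in which the bonds change. As to its character, the blind forecast that the transition state would be late does not hold: judged by how far the bond changes have come, the transition state is central.

B: What about the sequence of the two breaking bonds?

A: Along the path C6-O7 lags behind C2-O3.

B: And the ring opening against the new bond?

A: The blind forecast that C2-O3 would change before C2-O7 along the path stays open: the calculation does not settle it.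

B: Does the path fall into separate parts?

A: Regarding its shape, the forecast that the path would run in two stages does not hold: along the path the bonds change in one stage.

B: How high is the top?

A: The path's own level yields a barrier of 74.5 kcal/mol in electronic energy above the minimum at the reactant end of the path at B3LYP-D3(BJ)/def2-SVP in the gas phase. A second treatment on the same geometries has a barrier of 73.5 kcal/mol in electronic energy above the minimum at the reactant end of the path at ωB97M-V/def2-TZVP//B3LYP-D3(BJ)/def2-SVP in the gas phase.

B: And the number offered in advance?

A: For the height, the blind forecast of 38.0 kcal/mol for the barrier in electronic energy above the minimum at the reactant end of the path at B3LYP-D3(BJ)/def2-SVP in the gas phase was 36.5 kcal/mol too low.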